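How high is the barrier of this step, and from which starting point is it counted? In the reaction `C[Si](C)(C)[N:3]=[N+:9]=[N-:5].C[C:4]([N+](=O)[O-])=[CH2:8]>>C[Si](C)(C)[N:3]1[N:9]=[N:5][C@:4](C)([N+](=O)[O-])[CH2:8]1`, the trimethylsilyl group sits on N3, at the far end of the azide from N5, and the methyl and nitro groups both sit on C4, while C8 is a bare methylene end. Two bonds form, N3-C8 and N5-C4, and they close the five-membered ring of `C[C@@:4]1([N+](=O)[O-])[CH2:8][N:3]([Si](C)(C)C)[N:9]=[N:5]1`. N3-N9 drops to a single bond, and C8-C4 drops to a single bond. The step drawn here, read from left to right, is a 1,3-dipolar cycloaddition of an azide to an alkene.

The forecaster mistakenly reasoned that the normal pairing would put N5 on the unsubstituted C8, though that electrophilic carbon normally pairs with the azide's nucleophilic end, the substituted N3, as drawn. It judged that the drawn pairing would make C4 quaternary and, on that mistaken premise, leave the charge poorly matched, and that this would push the barrier up. The forecaster argued that the nitro group lowers the alkene's empty orbital, and that this would ease the climb. Two pi bonds turning into two sigma bonds should make the step strongly downhill. The forecaster thought that the lost delocalization of the azide and the cost of the ring would moderate that gain.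

For the energies, what follows is electronic energy at ωB97M-V/def2-TZVP on geometries from B3LYP-D3(BJ)/def2-SVP in the gas phase, with each barrier counted from the separated molecules, wherever nothing else is named. The calculation gives a barrier that comes to 18.0 kcal/mol above the separated molecules, in electronic energy at ωB97M-V/def2-TZVP//B3LYP-D3(BJ)/def2-SVP in the gas phase. The blind forecast of 22.0 kcal/mol for the barrier in electronic energy above the separated molecules at ωB97M-V/def2-TZVP//B3LYP-D3(BJ)/def2-SVP in the gas phase turned out 4.0 kcal/mol too high.

The other starting point is the complex of the two partners, which gives a barrier that comes to 24.4 kcal/mol above the complex of the two partners, in electronic energy at ωB97M-V/def2-TZVP//B3LYP-D3(BJ)/def2-SVP in the gas phase. Counted from the complex of the two partners the barrier in electronic energy at B3LYP-D3(BJ)/def2-SVP in the gas phase is 9.5 kcal/mol higher than counted from the separated molecules. Keep basis-set superposition in mind: with a double-zeta basis, partners that sit close use each other's basis functions, so the complex and the saddle point both come out a few kcal/mol too low relative to the separated molecules.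

The same structures can also be taken to other levels. Side by side, the barrier in electronic energy above the separated molecules in the gas phase, always with the saddle point and the minima on both sides as optimised at B3LYP-D3(BJ)/def2-SVP, comes to 12.6 kcal/mol at B3LYP-D3(BJ)/def2-SVP, 17.2 kcal/mol at B3LYP-D3(BJ)/def2-TZVP, 20.2 kcal/mol at M06-2X/def2-TZVP, 15.9 kcal/mol at PBE0-D3(BJ)/def2-TZVP and 18.0 kcal/mol at ωB97M-V/def2-TZVP. Each level then has its shift. With B3LYP-D3(BJ)/def2-SVP as the reference, B3LYP-D3(BJ)/def2-TZVP//B3LYP-D3(BJ)/def2-SVP gives a barrier, counted from the separated molecules, that is 4.6 kcal/mol higher, in electronic energy in the gas phase. Beside that, with B3LYP-D3(BJ)/def2-SVP as the reference, PBE0-D3(BJ)/def2-TZVP//B3LYP-D3(BJ)/def2-SVP gives a barrier, counted from the separated molecules, that is 3.3 kcal/mol higher, in electronic energy in the gas phase, and with B3LYP-D3(BJ)/def2-SVP as the reference, M06-2X/def2-TZVP//B3LYP-D3(BJ)/def2-SVP gives a barrier, counted from the separated molecules, that is 7.6 kcal/mol higher, in electronic energy in the gas phase.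

Last comes the surrounding medium. Going from the gas phase to a conductor-like polarizable continuum model of acetonitrile at B3LYP-D3(BJ)/def2-SVP, in electronic energy, moves the barrier, counted from the separated molecules, by 0.8 kcal/mol: the two values count as about the same, and going from the gas phase to the SMD (solvation model based on density) continuum model of acetonitrile at B3LYP-D3(BJ)/def2-SVP, in electronic energy, moves the barrier, counted from the separated molecules, by 0.6 kcal/mol: the two values count as about the same. Likewise, going from the gas phase to a conductor-like polarizable continuum model of toluene at B3LYP-D3(BJ)/def2-SVP, in electronic energy, moves the barrier, counted from the separated molecules, by 0.6 kcal/mol: the two values count as about the same, and going from the gas phase to the SMD (solvation model based on density) continuum model of toluene at B3LYP-D3(BJ)/def2-SVP, in electronic energy, moves the barrier, counted from the separated molecules, by 0.5 kcal/mol: the two values count as about the same.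

Now to where the step leads. The step ends with a reaction energy of -17.9 kcal/mol between the minima at the two ends of the path, in electronic energy at ωB97M-V/def2-TZVP//B3LYP-D3(BJ)/def2-SVP in the gas phase. The same path has a reaction energy of -11.8 kcal/mol between the minima at the two ends of the path, in electronic energy at B3LYP-D3(BJ)/def2-SVP in the gas phase. The step shows a reaction energy of -24.3 kcal/mol between the separate, relaxed molecules of the two sides, in electronic energy at ωB97M-V/def2-TZVP//B3LYP-D3(BJ)/def2-SVP in the gas phase. The blind forecast of -29.0 kcal/mol for the reaction energy in electronic energy between the separate, relaxed molecules of the two sides at ωB97M-V/def2-TZVP//B3LYP-D3(BJ)/def2-SVP in the gas phase turned out 4.7 kcal/mol too low.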